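`C[BH-:9](C)[O+:3]=[CH:5]C1CC1`

Look at what sits on the reacting atoms. B9 carries two methyl groups and the hydrogen H9, and it is bonded to O3. O3 is double-bonded to C5, and C5 bears a cyclopropyl group and one hydrogen of its own. The formal charges are minus on B9 and plus on O3. Here is the whole step: `C[BH-:9](C)[O+:3]=[CH:5]C1CC1>>C[B:9](C)[O:3][CH2:5]C1CC1`.

As drawn, from left to right, this step is a hydride shift from boron to carbon in the Lewis adduct of a borane and a carbonyl compound.

Which bonds have to change? The B9-H9 bond breaks, the H9-C5 bond forms, and the C5-O3 double bond drops to a single bond. On the product side C5 bears two hydrogens and the cyclopropyl group, and no formal charge remains.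

What should you expect from these structures alone? The forecaster reasoned that the negative charge on boron should push the hydride out easily. It thought of C5 as a carbon that wants a nucleophile. The forecaster argued that the link through oxygen should hold the two ends close, so that the hydride would need to swing only a short way. It judged that the hydride was almost delivered already. The forecaster concluded that the barrier should be low. For the whole step it expected a strongly downhill reaction, with the charges gone and a strong carbon-hydrogen bond in place of a weak boron-hydrogen bond.

So how high is the climb? Let us fix the terms: energies are given in electronic energy at ωB97M-V/def2-TZVP//B3LYP-D3(BJ)/def2-SVP in the gas phase, unless something else is named, and a barrier is counted from the reactant at its lowest located minimum. For this hydride shift the calculation finds a barrier of 12.9 kcal/mol in electronic energy above the reactant at its lowest located minimum at ωB97M-V/def2-TZVP//B3LYP-D3(BJ)/def2-SVP in the gas phase. The blind forecast of 6.0 kcal/mol for the barrier in electronic energy above the reactant at its lowest located minimum at ωB97M-V/def2-TZVP//B3LYP-D3(BJ)/def2-SVP in the gas phase was 6.9 kcal/mol too low.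

Is that the only number you could quote for this saddle point? Go through the kinds of energy one at a time. Zero-point energy is the energy of vibration that a molecule keeps even in its lowest state. With that term included, you arrive at a barrier of 12.1 kcal/mol in electronic energy with zero-point energy above the reactant at its lowest located minimum at ωB97M-V/def2-TZVP//B3LYP-D3(BJ)/def2-SVP in the gas phase. What about enthalpy? Next comes a barrier of 11.7 kcal/mol in enthalpy above the reactant at its lowest located minimum at ωB97M-V/def2-TZVP//B3LYP-D3(BJ)/def2-SVP in the gas phase. And free energy? Here you meet a barrier of 12.8 kcal/mol in free energy (harmonic, 1 atm) above the reactant at its lowest located minimum at ωB97M-V/def2-TZVP//B3LYP-D3(BJ)/def2-SVP in the gas phase. Treat the low modes after Grimme and you have a barrier of 12.7 kcal/mol in free energy (low modes after Grimme, 1 atm) above the reactant at its lowest located minimum at ωB97M-V/def2-TZVP//B3LYP-D3(BJ)/def2-SVP in the gas phase. Change the standard state and the harmonic treatment offers a barrier of 12.8 kcal/mol in free energy (harmonic, 1 M) above the reactant at its lowest located minimum at ωB97M-V/def2-TZVP//B3LYP-D3(BJ)/def2-SVP in the gas phase. With both changes you reach a barrier of 12.7 kcal/mol in free energy (low modes after Grimme, 1 M) above the reactant at its lowest located minimum at ωB97M-V/def2-TZVP//B3LYP-D3(BJ)/def2-SVP in the gas phase.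

Where does the step lead?

The path has a reaction energy of -40.7 kcal/mol in electronic energy between the minima at the two ends of the path at ωB97M-V/def2-TZVP//B3LYP-D3(BJ)/def2-SVP in the gas phase. It also has a reaction energy of -40.1 kcal/mol in electronic energy between the minima at the two ends of the path at B3LYP-D3(BJ)/def2-SVP in the gas phase. The calculation adds a reaction energy of -40.7 kcal/mol in electronic energy between the separate, relaxed molecules of the two sides at ωB97M-V/def2-TZVP//B3LYP-D3(BJ)/def2-SVP in the gas phase. The blind forecast of -40.0 kcal/mol for the reaction energy in electronic energy between the separate, relaxed molecules of the two sides at ωB97M-V/def2-TZVP//B3LYP-D3(BJ)/def2-SVP in the gas phase was 0.7 kcal/mol too high, which counts as a hit.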